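Start with what is on the drawing. The azide `Clc1ccc([N:9]=[N+:3]=[N-:2])cc1` has a para-chlorophenyl ring on N9, N3 sits in the middle of the chain, and N2 at the open end carries no group at all. The alkene `C[C:8](CC#N)=[CH2:5]` has two very different ends. C5 is a bare methylene end, and C8 carries a methyl group and a cyanomethyl arm. The cyano group stands one methylene away from C8 and is not attached to the double bond. The azide can land on this alkene in two ways, and anyone with a pencil has to ask which nitrogen ends up on which carbon.

One way is `Clc1ccc([N:9]=[N+:3]=[N-:2])cc1.C[C:8](CC#N)=[CH2:5]>>C[C@:8]1(CC#N)[N:2]=[N:3][N:9](c2ccc(Cl)cc2)[CH2:5]1`. Here N9-C5 forms and N2-C8 forms, giving `C[C@@:8]1(CC#N)[CH2:5][N:9](c2ccc(Cl)cc2)[N:3]=[N:2]1`, with the substituted carbon C8 on the terminal nitrogen N2 and the aryl-bearing N9 on the methylene. The other way is `Clc1ccc([N:9]=[N+:3]=[N-:2])cc1.C[C:8](CC#N)=[CH2:5]>>C[C@:8]1(CC#N)[N:9](c2ccc(Cl)cc2)[N:3]=[N:2][CH2:5]1`. Here N9-C8 forms and N2-C5 forms, giving `C[C@@:8]1(CC#N)[CH2:5][N:2]=[N:3][N:9]1c1ccc(Cl)cc1`, with C8 on the substituted nitrogen N9 and N2 on the methylene. Both products have a five-membered ring of three nitrogens and two carbons. In both drawings the carbon-carbon double bond drops to a single bond, and N9-N3 drops to a single bond. The two paths share their starting materials and their ring size, and they differ only in how the ends are joined.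

From the drawing the forecaster reasoned that the cyano group would reach the double bond only weakly through the saturated carbon. The forecaster judged that the alkene would behave as a plain alkyl-substituted partner. It thought that the para-chloro group would make N2 a somewhat better electrophile. The forecaster reasoned that the main interaction would run from the filled alkene orbital to the empty azide orbital. The forecaster expected that the filled orbital would be concentrated on C5 and that the empty one would be concentrated on N2. It judged that N2 with C5 and N9 with C8 should be the preferred pairing. The forecaster expected that the substituted carbon at substituted nitrogen path would have the lower barrier.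

Unless something else is named, barriers are counted from the separated molecules and given in electronic energy, in the gas phase, at ωB97M-V/def2-TZVP//B3LYP-D3(BJ)/def2-SVP. The blind forecast that the substituted carbon at substituted nitrogen path would have the lower barrier does not hold: the barrier in electronic energy above the separated molecules at ωB97M-V/def2-TZVP//B3LYP-D3(BJ)/def2-SVP in the gas phase on the substituted carbon at terminal nitrogen path, 19.1 kcal/mol, and that on the substituted carbon at substituted nitrogen path, 18.8 kcal/mol, are about the same.

Now for the saddle points themselves, where the reacting atoms form a ring of five in each case. By bond order is meant the Wiberg bond order in the IAO basis, at B3LYP-D3(BJ)/def2-SVP. Take the two new bonds where N2 meets C8: N9-C5 at the transition state of the substituted carbon at terminal nitrogen path, 2.13 Å, and N2-C8, 2.14 Å, are about the same. Counted in bond order, N9-C5 stands at 35% of its change in bond order at the transition state of the substituted carbon at terminal nitrogen path, and N2-C8 stands at 36% of its change in bond order. Turn to the pairing where N2 meets C5: N9-C8 at the transition state of the substituted carbon at substituted nitrogen path, 2.21 Å, is longer than N2-C5, 2.05 Å. In bond order, N9-C8 stands at 31% of its change in bond order at the transition state of the substituted carbon at substituted nitrogen path, and N2-C5 stands at 42% of its change in bond order. As for the place of these structures along the way from starting materials to ring, the transition state is early in both paths.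

Back to the energies, with both structures in view. Set side by side, the barrier in electronic energy above the separated molecules at ωB97M-V/def2-TZVP//B3LYP-D3(BJ)/def2-SVP in the gas phase of the substituted carbon at substituted nitrogen path and that of the substituted carbon at terminal nitrogen path lie 0.3 kcal/mol apart, which counts as about the same. The substituted carbon at substituted nitrogen path and the substituted carbon at terminal nitrogen path lie too close to name a winner.

Beyond the saddle points lie the two ring products, and a chemist will want their energies as well. The reaction energy in electronic energy between the separate, relaxed molecules of the two sides at ωB97M-V/def2-TZVP//B3LYP-D3(BJ)/def2-SVP in the gas phase on the substituted carbon at substituted nitrogen path, -29.0 kcal/mol, is higher than that on the substituted carbon at terminal nitrogen path, -32.0 kcal/mol. The method that produced the geometries gives barriers of its own for the same two structures, and here the barrier in electronic energy above the separated molecules at B3LYP-D3(BJ)/def2-SVP in the gas phase on the substituted carbon at terminal nitrogen path, 12.9 kcal/mol, and that on the substituted carbon at substituted nitrogen path, 12.2 kcal/mol, are about the same.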